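`C[C:9]#[N+:4][CH-:8][C:6](Oc1ccccc1)=[C:7](C)[CH3:1]>>C/[CH:9]=[N:4]/[CH:8]=[C:6](/Oc1ccccc1)[C:7](C)=[CH2:1]`

`C[C:9]#[N+:4][CH-:8][C:6](Cl)=[C:7](C)[CH3:1]>>C/[CH:9]=[N:4]/[CH:8]=[C:6](/Cl)[C:7](C)=[CH2:1]`

As drawn, from left to right, either reaction is a [1,6] shift of hydrogen from a methyl group, cis to the dipole on the far carbon of the vinyl group, to the nitrile carbon of a C-vinyl nitrile ylide, giving a 2-azatriene.

The single change: the phenoxy member, the first reaction drawn, has a phenoxy group on C6, bound through its oxygen, and the chloro member, the second drawn, has a chlorine atom on C6. Every other atom and label is the same in both drawings, so all of this goes for both.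

Reactant skeleton, for my own reference: a six-atom chain running C1, C7, C6, C8, N4, C9. C1 is a methyl carbon on C7, and C7 carries a second methyl group. C7 is double-bonded to C6. C8 has one hydrogen and is drawn with the formal negative charge, N4 with the formal positive charge. N4 is triple-bonded to C9, which carries a methyl group.

Bonds: H1-C9 forms and H1-C1 breaks, in the same step. C1-C7 rises to a double bond, C6-C8 rises to a double bond, and C7-C6 drops to a single bond. The carbon-nitrogen triple bond of the reactant appears as a double bond in the product.

Where the changed group sits: C6 is two bonds from C1 and three bonds from C9, and H1 is bonded to neither C6 nor its substituent at any point as drawn.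

Products: each is an azatriene with a methylene end at C1, a hydrogen and a methyl group on C9, and its own group still on C6.

No lower barrier is named where the two lie within 1.0 kcal/mol; the numbers compared are electronic energies in the gas phase; no structure is optimised anew for either level: the geometries are those of B3LYP-D3(BJ)/def2-SVP; for either member a barrier is the height above the reactant at its lowest located minimum.

At B3LYP-D3(BJ)/def2-SVP one finds a barrier of 13.4 kcal/mol for the phenoxy member and of 12.0 kcal/mol for the chloro member; between the two lies a gap of 1.4 kcal/mol, the chloro member being the lower.

At B3LYP-D3(BJ)/def2-TZVP the calculation gives 14.6 kcal/mol for the phenoxy member and 12.7 kcal/mol for the chloro member; between the two lies a gap of 1.9 kcal/mol, the chloro member being the lower.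

Set against B3LYP-D3(BJ)/def2-SVP, B3LYP-D3(BJ)/def2-TZVP moves the phenoxy member's barrier by +1.2 kcal/mol and the chloro member's by +0.7 kcal/mol; the gap, the chloro member's barrier less the phenoxy member's, goes from -1.4 kcal/mol to -1.9 kcal/mol: a move of 0.5 kcal/mol.

Taking the counted pairs of the class together, 162 pairs of 148 reactions, the sizes of the moves have these medians: 1.3 kcal/mol for a barrier, 0.3 kcal/mol for a gap; for eight of ten gaps the move is 0.6 kcal/mol or less; taken over the 55 pairs whose gap is called at B3LYP-D3(BJ)/def2-SVP: the same order at B3LYP-D3(BJ)/def2-TZVP in 46, the other order in none, too close to call in 9; this pair is one of those counted.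

With a further pair of the class in view, carry the gap over from B3LYP-D3(BJ)/def2-SVP to B3LYP-D3(BJ)/def2-TZVP unchanged and allow 0.6 kcal/mol, which covers eight cases of ten; against a gap's 0.3 kcal/mol, a barrier's own median move is 1.3 kcal/mol: twice as much or more; none of these numbers says how accurate either level is.

The gap of this pair moves by 0.5 kcal/mol, which lies within the 0.6 kcal/mol that covers eight cases of ten; and the order stands: the lower barrier is the chloro member's at B3LYP-D3(BJ)/def2-SVP and at B3LYP-D3(BJ)/def2-TZVP.

How often such an estimate holds was counted on some computed cases of the class; for further cases it may hold less often.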